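In `C[S@@:6](=[O:1])[C:7]1(c2ccco2)CCC[CH2:9]1>>C[S:6][OH:1].c1coc([C:7]2=[CH:9]CCC2)c1`, the bond H9-O1 has to form, and the bonds H9-C9 and C7-S6 have to break. As drawn, from left to right, this step is a sulfoxide syn elimination. The reactant `C[S@@:6](=[O:1])[C:7]1(c2ccco2)CCC[CH2:9]1` is built on a five-membered carbon ring. Its ring carbon C7 carries no hydrogen: it bears the sulfur S6, a furan ring joined through the carbon next to the furan oxygen, and two ring neighbours, one of which is C9. C9 is a methylene carbon, and H9 is one of its two hydrogens. S6 is a stereocentre as drawn, with a methyl group, C7 and O1 around it; O1 is doubly bonded to S6 and carries no hydrogen. Two molecules leave the step. In `C[S:6][OH:1]`, S6 bears the methyl group and a single bond to O1, and O1 bears the former H9. In `[CH:9]1=[C:7](c2ccco2)CCC1`, C9-C7 rises to a double bond within the five-membered ring, with the furan ring on C7 and one hydrogen on C9. Counted from the reactant at its lowest located minimum: electronic energies, gas phase, geometries from B3LYP-D3(BJ)/def2-SVP throughout. Between B3LYP-D3(BJ)/def2-SVP and ωB97M-V/def2-TZVP this step's barrier moves by +15.0 kcal/mol: from 15.4 kcal/mol to 30.4 kcal/mol. In its class the 121 steps computed alike have a median move of +12.1 kcal/mol; between +10.0 kcal/mol and +14.5 kcal/mol fall eight of ten moves: this step lies over the upper end of that span. Take the barrier at B3LYP-D3(BJ)/def2-SVP of a next step computed alike and add the median of its class; the barrier at ωB97M-V/def2-TZVP should lie within 2.4 kcal/mol of that: it held in eight of ten or more of these steps. With no median added, this step's two barriers, 15.4 kcal/mol and 30.4 kcal/mol, are 15.0 kcal/mol apart; adding the median gives 27.5 kcal/mol and leaves 2.9 kcal/mol: outside the allowance. This step is not among the 121 steps counted.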